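Let us start at the reactant end of the path, where every bond still stands as drawn. You have `C[CH:8](/[C:9](N)=[CH:7]\[CH:2]=O)[CH3:3]`, a chain in which C8 carries the methyl carbon C3 and is joined to C9. C9 bears the amino group and is double-bonded to C7, and C7 holds the aldehyde carbon C2. The products are three molecules: `C[CH:8]=[CH2:3]`, `N[C:9]#[CH:7]` and `O=[CH2:2]`.

What has to happen for one molecule to become three? Read it off the labels. H3 leaves the methyl carbon, so C3-H3 breaks. It ends on the aldehyde carbon, so C2-H3 forms. The chain is cut at two places: C8-C9 breaks, and C2-C7 breaks. What remains of the isopropyl group closes up into an alkene, where C8-C3 rises to a double bond. In the amino fragment the link C9-C7, drawn double at the start, is drawn triple in the product. Count the reacting atoms round: C2, H3, C3, C8, C9, C7, and back to C2. That is a ring of six atoms at the transition state.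

Now the open questions. Do the four bonds that form or break change as one, or does one of them trail? Where on the path does the transition state lie? And how high is the barrier?

Two conventions, then we walk. On the bonds, by bond order is meant the Wiberg bond order in the IAO basis, by charge the IAO charge. On the energies, barriers are counted from the minimum at the reactant end of the path; unless something else is named they are given in electronic energy, in the gas phase, at B3LYP-D3(BJ)/def2-SVP.

Stop at a point in the opening part of the stretch and look at two things: where H3 sits between its two carbons, and how the two carbon-carbon bonds that must be cut compare. The calculation gives the following state of the molecule: 26% into the stretch of the path in which the bonds change, the electronic energy at B3LYP-D3(BJ)/def2-SVP in the gas phase stands at 77.3 kcal/mol above the minimum at the reactant end of the path; C2-H3 is 1.84 Å long (bond order 0.06), C3-H3 is 1.10 Å long (0.86), C8-C9 is 2.31 Å long (0.67), C2-C7 is 1.50 Å long (1.09).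

Does the hydrogen let go of one carbon as it takes hold of the other? According to the calculation, along the path C3-H3 and C2-H3 change together. And the second cut in the chain? Here along the path C2-C7 lags behind C8-C9, and likewise along the path C2-C7 lags behind C3-H3.

Where is the top? In the calculation the transition state comes at 54% of the stretch of the path in which the bonds change, and judged by how far the bond changes have come, the transition state is late. How high is it? The calculation gives a barrier of 117.2 kcal/mol in electronic energy above the minimum at the reactant end of the path at B3LYP-D3(BJ)/def2-SVP in the gas phase. With the second method on the same geometry it gives a barrier of 124.2 kcal/mol in electronic energy above the minimum at the reactant end of the path at ωB97M-V/def2-TZVP//B3LYP-D3(BJ)/def2-SVP in the gas phase.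

Is there any halt on the way? The answer from the calculation is that the path has a single stage.

Now go past the top and look again at the same four bonds. Keep your eye on the aldehyde carbon, which by now holds H3 and still has its link to C7 to give up. At this point of the calculation, 75% into the stretch of the path in which the bonds change, the electronic energy at B3LYP-D3(BJ)/def2-SVP in the gas phase stands at 110.4 kcal/mol above the minimum at the reactant end of the path; C2-H3 is 1.14 Å long (bond order 0.82), C3-H3 is 1.97 Å long (0.06), C8-C9 is 2.81 Å long (0.04), C2-C7 is 1.89 Å long (0.42).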